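Bonds to be made and broken in `C[C:6](=[O:9])[C:4](c1ccncc1)=[C:5]=[O:10].C[CH:8]=[O:1]>>C[C:6]1=[C:4](c2ccncc2)[C:5](=[O:10])[O:1][C@H:8](C)[O:9]1`: O9-C8 and C5-O1 are the new ones, and C6-C4, O9-C6, C4-C5 and C8-O1 change order. As drawn, from left to right, this step is a [4+2] cycloaddition of an alpha-oxoketene with a carbonyl compound to a 1,3-dioxin-4-one. Going through the pieces for my own reference. In the ketene, C5 is doubly bound to both C4 and O10, a cumulated run of three atoms. C4 bears two substituents besides C5: a pyridine ring, joined through the ring carbon para to the nitrogen, and C6. C6 is the carbonyl carbon of an acetyl group, with a methyl group on it and a double bond to O9. Read along the chain, O9, C6, C4 and C5 make a run of four atoms, with double bonds at O9-C6 and C4-C5 and a single bond at C6-C4 between them. The other molecule is acetaldehyde: C8 carries a methyl group and a hydrogen and is double-bonded to O1. This two-atom unit bridges the ends of the four-atom run. O9-C8 forms. C5-O1 forms. Along the run, O9-C6 drops to a single bond, C4-C5 drops to a single bond, and C6-C4 rises to a double bond. C8-O1 drops to a single bond. C5-O10 is drawn double on both sides of the arrow. As drawn, every atom stays attached to its old neighbours, and no bond breaks. New in the product is a six-membered ring of O9, C6, C4, C5, O1 and C8, its double bond lying between C6 and C4, which carry the methyl group and the pyridine ring. C8 is now a stereocentre bearing O1, O9, a methyl group and a hydrogen. Both barriers are electronic energies in the gas phase, counted from the complex of the two partners, on geometries from B3LYP-D3(BJ)/def2-SVP. The two molecules first bind to a complex that lies 8.3 kcal/mol below them at B3LYP-D3(BJ)/def2-SVP; from the separated molecules the saddle point stands at 0.9 kcal/mol: the barriers here count from the complex, where the climb starts. The depth of the complex is no sharp number here: in a double-zeta basis close partners borrow each other's basis functions, and that lowers both the complex and the transition state by a few kcal/mol against the separated molecules. At B3LYP-D3(BJ)/def2-SVP this step's barrier is 9.2 kcal/mol, at ωB97M-V/def2-TZVP 11.1 kcal/mol: a move by +1.9 kcal/mol. The 248 steps of its class computed alike show +3.2 kcal/mol in the median for that change, eight of ten between +2.1 kcal/mol and +3.8 kcal/mol: this step lies under the lower end of that span. What to allow for on a next step of this class computed alike: 1.1 kcal/mol around the barrier at B3LYP-D3(BJ)/def2-SVP with the class's median added, as in eight of ten or more of these steps. For this step the sum did not come within the allowance: 12.4 kcal/mol, 1.3 kcal/mol from its barrier at ωB97M-V/def2-TZVP; with nothing added the two barriers lie 1.9 kcal/mol apart; this step is itself among the 248 steps counted.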